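Groups on the reacting atoms in `C=[C:3](C)[C:2](=O)[O:7][C:1](C)=O>>C=[C:3](C)[C:1](C)=O.O=[C:2]=[O:7]`: C3 bears a methylene end and a methyl group, C1 bears a methyl group and a carbonyl oxygen, and C2 bears a carbonyl oxygen. Sorted by what happens to the bonds, this step stands with steps that start from one molecule, from two public data sets, recomputed alike, in which likewise a carbon-carbon bond forms, a carbon-carbon bond breaks, a carbon-oxygen bond breaks and a carbon-oxygen single bond becomes a double bond. In the steps of one class the same bonds change and the same ones share an atom; the members have at most 10 non-hydrogen atoms.

The reactant is a mixed anhydride of methacrylic acid and acetic acid. O7 bridges two carbonyl carbons, C2 on the methacryloyl side and C1 on the acetyl side. C3 is an alkene carbon, joined to C2 by a single bond. C3 and C1 share no bond in the reactant, and C2 and O7 lie between them in the chain. In this step one bond forms and two break: C1-C3 forms, C2-C3 breaks and C1-O7 breaks. C2-O7 rises to a double bond. At the saddle point the reacting atoms C1, C2, C3 and O7 form a ring of four atoms. The products are two molecules. One is the ketone `C=[C:3](C)[C:1](C)=O`, where C1 now bears C3 in place of O7. The other is carbon dioxide, `O=[C:2]=[O:7]`, where C2 holds O7 and the second oxygen by double bonds and has no other neighbour.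

Geometries from B3LYP-D3(BJ)/def2-SVP; on them electronic energies in the gas phase, barriers from the minimum at the reactant end of the path. The barrier of this step: 65.0 kcal/mol at M06-2X/def2-TZVP; 63.0 kcal/mol at ωB97M-V/def2-TZVP; the move, -2.0 kcal/mol. Its class, 107 steps computed alike, has a median of -1.2 kcal/mol for that change, with eight of ten from -2.2 kcal/mol to 0.0 kcal/mol: this step lies inside that span. For a next step of this class computed alike, add the class's median to its barrier at M06-2X/def2-TZVP and allow 1.2 kcal/mol either way for the barrier at ωB97M-V/def2-TZVP: eight of ten or more of the counted steps lay inside. If nothing is added, this step's barrier at M06-2X/def2-TZVP is 2.0 kcal/mol off the one at ωB97M-V/def2-TZVP; adding the median gives 63.8 kcal/mol and leaves 0.8 kcal/mol: within the allowance. This step belongs to the 107 steps counted.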